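Start with what sits on and next to the reacting atoms in `COC(=O)c1ccc([C:8](=O)[O:3]/[CH:5]=[N:1]/C)cc1>>COC(=O)c1ccc([C:8](=O)[N:1](C)[CH:5]=[O:3])cc1`. As drawn, from left to right, this step is a Mumm rearrangement.

The reactant is one molecule built on a benzene ring that carries two carbonyl groups at opposite ring positions. One of these is a methyl ester, which holds no labelled atom and is drawn the same on both sides of the arrow. The other is C8, a carbonyl carbon bonded to the ring, to its own carbonyl oxygen and to O3. O3 is the link between C8 and C5. C5 carries one hydrogen, with a single bond to O3 and a double bond to N1. N1 carries a methyl group and no hydrogen. The labelled atoms therefore form an open chain, C8, O3, C5, N1, with two atoms between the carbonyl carbon and the nitrogen.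

Four bonds of this chain change. One bond forms, N1-C8, which joins the nitrogen to the carbonyl carbon. One bond breaks, O3-C8, so the aroyl group has moved from oxygen to nitrogen. C5-O3 rises to a double bond, and C5-N1 drops to a single bond. In the product `COC(=O)c1ccc([C:8](=O)[N:1](C)[CH:5]=[O:3])cc1`, N1 bears three carbon groups: its methyl group, the aroyl carbon C8 and a new formyl group. That formyl group is C5, which keeps its hydrogen and has O3 as its carbonyl oxygen.

Counted from the reactant at its lowest located minimum: electronic energies, gas phase, geometries from B3LYP-D3(BJ)/def2-SVP throughout. +1.8 kcal/mol: by so much this step's barrier moves from B3LYP-D3(BJ)/def2-SVP, 22.5 kcal/mol, to ωB97M-V/def2-TZVP, 24.3 kcal/mol. For that change the class's median is +1.9 kcal/mol over 39 steps computed alike; eight of ten lie between +0.8 kcal/mol and +2.7 kcal/mol; this step lies inside that span. What to allow for on a next step of this class computed alike: 1.1 kcal/mol around the barrier at B3LYP-D3(BJ)/def2-SVP with the class's median added, as in eight of ten or more of these steps. On this step itself 22.5 kcal/mol with the median added gives 24.4 kcal/mol, 0.1 kcal/mol from the 24.3 kcal/mol at ωB97M-V/def2-TZVP: within that allowance.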